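Student: If I quote a barrier for carbon dioxide slipping into the carbon-oxygen bond of `C=CON`, how does that number depend on the level I name?

Tutor: Begin with the drawn structures, `O=[C:5]=[O:1].C=[CH:7][O:3]N>>C=[CH:7][O:1][C:5](=O)[O:3]N`. In `C=[CH:7][O:3]N` the atom C7 is one end of a vinyl group, and it is joined to O3. O3 in turn carries an amino group, so it sits between a vinyl carbon and a nitrogen. In `O=[C:5]=[O:1]` the carbon C5 holds two oxygens by double bonds, and O1 is one of them. The product `C=[CH:7][O:1][C:5](=O)[O:3]N` has the carbon dioxide unit lying between C7 and O3. To get there, C5-O3 forms and C7-O1 forms, while C7-O3 breaks, and C5-O1 drops to a single bond. The other oxygen on C5 stays a carbonyl oxygen, and the vinyl double bond and the amino group are drawn the same on both sides.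

At the saddle point the reacting atoms C5, O1, C7 and O3 form a ring of four atoms. How high is the climb to such a ring? And what does each level make of it?

A convention comes before any energy: barriers are counted from the separated molecules; unless something else is named they are given in electronic energy, in the gas phase, at B3LYP-D3(BJ)/def2-SVP. The structures were optimised at B3LYP-D3(BJ)/def2-SVP, and there the step has a barrier of 64.1 kcal/mol in electronic energy above the separated molecules at B3LYP-D3(BJ)/def2-SVP in the gas phase.

Now the other levels, each as a single point on those structures. Next in line by name stands a barrier of 67.8 kcal/mol in electronic energy above the separated molecules at B3LYP/def2-SVP//B3LYP-D3(BJ)/def2-SVP in the gas phase. Against the starting value, going from B3LYP-D3(BJ)/def2-SVP to B3LYP/def2-SVP//B3LYP-D3(BJ)/def2-SVP, in electronic energy in the gas phase, raises the barrier, counted from the separated molecules, by 3.7 kcal/mol.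

Then come the two levels with the other basis set. One of them yields a barrier of 69.1 kcal/mol in electronic energy above the separated molecules at M06-2X/def2-TZVP//B3LYP-D3(BJ)/def2-SVP in the gas phase. As for the shift, going from B3LYP-D3(BJ)/def2-SVP to M06-2X/def2-TZVP//B3LYP-D3(BJ)/def2-SVP, in electronic energy in the gas phase, raises the barrier, counted from the separated molecules, by 5.0 kcal/mol.

The remaining level returns a barrier of 67.1 kcal/mol in electronic energy above the separated molecules at ωB97M-V/def2-TZVP//B3LYP-D3(BJ)/def2-SVP in the gas phase. Here going from B3LYP-D3(BJ)/def2-SVP to ωB97M-V/def2-TZVP//B3LYP-D3(BJ)/def2-SVP, in electronic energy in the gas phase, raises the barrier, counted from the separated molecules, by 3.0 kcal/mol.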